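At the reactant end of the path stand the two partners, each bond still as drawn on the left of this scheme: `C[C:6](=[O:7])[CH:9]=[C:5]=[O:10].CC(C)[C:4]#[CH:3]>>CC(C)[c:4]1[o:7][c:6](C)[cH:9][c:5](=[O:10])[cH:3]1`.

In the first partner, C5 sits between C9 and O10, doubly bonded to both. C9 is singly bonded to C6, and C6 carries a methyl group and, by a double bond, O7. So a chain of atoms runs from O7 through C6 and C9 to C5, with an oxygen at one end and a carbon at the other. In the second partner, C4 and C3 share a triple bond; C4 carries the isopropyl group and C3 a hydrogen.

Reading across the arrow, two bonds form: O7-C4 and C5-C3. They join the two ends of that chain to the two alkyne carbons. The product holds a six-membered ring with one oxygen in it. As drawn, C6-C9 rises to a double bond, O7-C6 drops to a single bond, C9-C5 drops to a single bond, and C4-C3 goes from a triple bond to a double bond. The step drawn here, read from left to right, is a [4+2] cycloaddition of an alpha-oxoketene with an alkyne to a 4H-pyran-4-one. Two matters stay open: where on the path the transition state lies, and whether the two new bonds change together or one after the other.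

Two conventions come next. What follows is electronic energy at B3LYP-D3(BJ)/def2-SVP in the gas phase wherever nothing else is named, with each barrier counted from the complex of the two partners. The bond orders are of Wiberg's kind, in the IAO basis.

Where does the transition state lie? The transition state comes at 31% of the stretch of the path in which the bonds change. The atoms to look at there are C5 and C3, then O7 and C4. 31% into the stretch of the path in which the bonds change, the electronic energy at B3LYP-D3(BJ)/def2-SVP in the gas phase stands at 17.7 kcal/mol above the complex of the two partners; O7-C4 is 2.34 Å long (bond order 0.12), C5-C3 is 2.01 Å long (0.38). In the calculation the climb is a barrier of 17.7 kcal/mol in electronic energy above the complex of the two partners at B3LYP-D3(BJ)/def2-SVP in the gas phase, with a barrier of 23.9 kcal/mol in electronic energy above the complex of the two partners at ωB97M-V/def2-TZVP//B3LYP-D3(BJ)/def2-SVP in the gas phase beside it. How far have the bond changes come at this point? Judged by how far the bond changes have come at the transition state, 23% on average (under 40% early, over 60% late), the transition state is early; the per cent of the stretch says where it lies on the way, which is another measure.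

Do the two new bonds change together, or one after the other? Along the path O7-C4 lags behind C5-C3. Along the path the bonds change in one stage. How far along the stretch is each new bond half changed? C5-C3 is half changed at 41% of the stretch of the path in which the bonds change, and O7-C4 is half changed at 63% of that stretch.

Now look once more at C5 and C3, and at O7 and C4. 97% into the stretch of the path in which the bonds change, the electronic energy at B3LYP-D3(BJ)/def2-SVP in the gas phase stands at 36.0 kcal/mol below the complex of the two partners; O7-C4 is 1.51 Å long (bond order 0.95), C5-C3 is 1.50 Å long (1.03). At 97% of that stretch the path is not yet at its end: the energy there lies 22.6 kcal/mol above the minimum at the product end of the path. The step comes out with a reaction energy of -58.6 kcal/mol in electronic energy between the minima at the two ends of the path at B3LYP-D3(BJ)/def2-SVP in the gas phase.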